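`CC(=O)O[C@@H:4]1[C:8](=O)[CH:1]=[C:6]1C`

Look at the four-membered ring before anything else, and take its atoms one by one. C4 is the saturated ring carbon: it carries one hydrogen and the oxygen of an ester group. C8, right next to it, is the ring carbonyl carbon. C1 carries one hydrogen and lies between C8 and C6. C6 carries a methyl group and is bonded back to C4, and C1 and C6 share the one carbon-carbon double bond of the ring. Here is the step as drawn: `CC(=O)O[C@@H:4]1[C:8](=O)[CH:1]=[C:6]1C>>CC(=O)O/[CH:4]=[C:6](\C)[CH:1]=[C:8]=O`.

What can you read off the two sides? On the right the ring is gone. C8 still holds its oxygen, now as a ketene carbon, while C4 still bears the ester oxygen and C6 still bears the methyl group. One bond breaks, and no new bond forms between atoms that were apart: C8-C4 breaks. The other three are changes of order. C6-C4 rises to a double bond. C1-C6 drops to a single bond. C8-C1 rises to a double bond.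

The step drawn here, read from left to right, is an electrocyclic ring opening of a cyclobutenone to a vinylketene.

What would you expect with only these drawings in hand? The forecaster reasoned that opening the ring and gaining a conjugated ketene would help the step. It thought that breaking a carbon-carbon sigma bond would be the costly part. It expected the ester oxygen to rotate outward as a lone-pair donor and to take something off the barrier. The forecaster assumed that the two ends of the path would lie close in energy, or the ketene side slightly below, so the transition state should come near the midpoint. The forecaster pictured the bond breaking and the rotation as a single motion, so the path should run in one stage. You should keep three questions in mind as you go: how high, where the top lies, and how the bonds run.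

Now to the calculation. For everything that comes next, barriers are counted from the minimum at the reactant end of the path; unless something else is named they are given in electronic energy, in the gas phase, at B3LYP-D3(BJ)/def2-SVP. Likewise, the bond orders are of Wiberg's kind, in the IAO basis and the charges are IAO charges.

Start the walk along the path at the ring bond, C8-C4, the one that has to go. Where does it stand on the way up? At 24% of the stretch of the path in which the bonds change the electronic energy at B3LYP-D3(BJ)/def2-SVP in the gas phase is 12.3 kcal/mol above the minimum at the reactant end of the path, with C8-C4 at 1.74 Å (bond order 0.78).

Stay with that same bond on the way toward the top. C8-C4 reaches half of its change at 56% of the stretch of the path in which the bonds change.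

And where is the top? The transition state comes at 60% of that stretch. The blind forecast that the transition state would be central holds: judged by how far the bond changes have come, the transition state is central.

And the run of the bonds across the whole stretch? The forecast that the path would run in one stage holds: along the path the bonds change in one stage.

How high is the climb, then? The calculation gives a 22.0 kcal/mol barrier in electronic energy above the minimum at the reactant end of the path at B3LYP-D3(BJ)/def2-SVP in the gas phase. Beside it stands a 25.6 kcal/mol barrier in electronic energy above the minimum at the reactant end of the path at ωB97M-V/def2-TZVP//B3LYP-D3(BJ)/def2-SVP in the gas phase. For the height, the blind forecast of 26.0 kcal/mol for the barrier in electronic energy above the minimum at the reactant end of the path at B3LYP-D3(BJ)/def2-SVP in the gas phase lies 4.0 kcal/mol over the calculated value.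

Now stop at the saddle point and look at the energy and the ring bond once more. At 60% of the stretch of the path in which the bonds change the electronic energy at B3LYP-D3(BJ)/def2-SVP in the gas phase is 22.0 kcal/mol above the minimum at the reactant end of the path, with C8-C4 at 2.09 Å (bond order 0.41). The point at 60% of that stretch is not the path's end: its energy stands 24.0 kcal/mol above the minimum at the product end of the path. The step closes with a reaction energy of -2.0 kcal/mol in electronic energy between the minima at the two ends of the path at B3LYP-D3(BJ)/def2-SVP in the gas phase.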